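In `[CH:4]#[C:8][CH2:6][N@+:3](C)([O-:7])c1ccc(Br)cc1` the nitrogen N3 carries a formal positive charge and four groups: a methyl group, a bromophenyl ring with its bromine para to nitrogen, the oxygen O7 with a formal negative charge, and the methylene carbon C6. C6 is bonded to the alkyne carbon C8, and C8 is triply bonded to the terminal carbon C4, which bears one hydrogen. The step as drawn is `C[N@@+:3](c1ccc(Br)cc1)([CH2:6][C:8]#[CH:4])[O-:7]>>C[N:3](c1ccc(Br)cc1)[O:7][CH:4]=[C:8]=[CH2:6]`. As drawn, from left to right, this step is a [2,3] shift of propargylamine N-oxides to O-allenyl hydroxylamines.

The drawing names the changes. C4-O7 forms and C6-N3 breaks, while the nitrogen-oxygen bond stays in place. Along the chain, C8-C6 rises to a double bond and C4-C8 becomes a double bond, so the product `[CH2:6]=[C:8]=[CH:4][O:7][N:3](C)c1ccc(Br)cc1` holds an allene attached through O7 and a neutral nitrogen that keeps its methyl group and its ring. Both the new bond and the lost one lie at the ends of the same short chain, and the drawing leaves the timing open. In what comes next, charges are IAO charges and bond orders are Wiberg bond orders in the IAO basis, at B3LYP-D3(BJ)/def2-SVP.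

How long are the two bonds at the saddle point? Has one of them come further than the other, and where between reactant and product does that point lie? The optimised structure has lengths of 2.60 Å for C4-O7 and 2.06 Å for C6-N3 at the transition state. The two ends of the path supply the scale, with a C6-N3 distance of 1.54 Å at the reactant end of the path and a C4-O7 distance of 1.38 Å at the product end of the path. The saddle point has a single imaginary frequency of 103i cm-1, and of the stretching of the two forming and breaking bonds in the imaginary mode, C4-O7 makes up 79%.

The bonding gives the measure of progress. The calculation finds a C4-O7 bond order of 0.13 at the transition state and a C6-N3 bond order of 0.42. C4-O7 has made 12% of its change in bond order, and C6-N3 has made 52% of its change in bond order. C6-N3 is further along than C4-O7 at the transition state. Taking both bonds into account, on average the two forming and breaking bonds stand at 32% of their change in bond order at the transition state, and the transition state is early.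

Which atoms change their charge on the way to this point? The oxygen goes from -0.69 e on O7 at the reactant end of the path to -0.49 e on O7 at the transition state. The methylene carbon goes from -0.16 e on C6 at the reactant end of the path to -0.28 e on C6 at the transition state.

How high is the climb to this structure, and where does the step end? Here, unless something else is named, barriers are counted from the reactant at its lowest located minimum and given in free energy (low modes after Grimme, 1 M), in the gas phase, at ωB97M-V/def2-TZVP//B3LYP-D3(BJ)/def2-SVP. The computed climb comes to a barrier of 20.9 kcal/mol at ωB97M-V/def2-TZVP//B3LYP-D3(BJ)/def2-SVP in the gas phase, in free energy (low modes after Grimme, 1 M), above the reactant at its lowest located minimum. The step closes with a reaction energy of -19.8 kcal/mol at ωB97M-V/def2-TZVP//B3LYP-D3(BJ)/def2-SVP in the gas phase, in free energy (low modes after Grimme, 1 M), between the reactant and the product, each at its lowest located minimum.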